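Two bonds have to be made in `O=C(c1ccc([C:2]#[N+:8][S-:6])cc1)C(F)(F)F.Br[C:9]#[CH:5]>>O=C(c1ccc(-[c:2]2[n:8][s:6][cH:5][c:9]2Br)cc1)C(F)(F)F`: C2-C9 and S6-C5. No bond has to be broken outright. On the left, C2 is triply bonded to N8, which carries a positive charge and is joined to the negatively charged S6. C2 also sits on a benzene ring with a trifluoroacetyl group at the opposite position. In the small partner, C9 bears the bromine and C5 bears the hydrogen, and a triple bond joins them. C2-N8 and C9-C5 are drawn as triple bonds on the left and as ring bonds on the right. The product holds a five-membered ring of C2, N8, S6, C5 and C9, with bromine on the carbon next to the one that bears the aryl group.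

As drawn, from left to right, this step is a 1,3-dipolar cycloaddition of a nitrile sulfide to an alkyne.

As a synthetic chemist, I read any computed barrier with its level attached. The saddle point and the minima on both sides were optimised at B3LYP-D3(BJ)/def2-SVP, and every other level here is a single point on those geometries. How high is the barrier to making these two bonds, and how much energy does the whole change release? How far do those figures differ from level to level for this one saddle point?

The level is B3LYP-D3(BJ)/def2-SVP in the gas phase and the energies are given in electronic energy, unless something else is named; a barrier is counted from the separated molecules. The starting level gives a 7.8 kcal/mol barrier in electronic energy above the separated molecules at B3LYP-D3(BJ)/def2-SVP in the gas phase. For the whole change from the two starting molecules to the ring, the calculation has a -84.0 kcal/mol reaction energy in electronic energy between the separate, relaxed molecules of the two sides at B3LYP-D3(BJ)/def2-SVP in the gas phase.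

The next level keeps the same functional and changes the basis set. With that change, the saddle point sits at a 9.6 kcal/mol barrier in electronic energy above the separated molecules at B3LYP-D3(BJ)/def2-TZVP//B3LYP-D3(BJ)/def2-SVP in the gas phase. The overall change from left to right comes to a -82.4 kcal/mol reaction energy in electronic energy between the separate, relaxed molecules of the two sides at B3LYP-D3(BJ)/def2-TZVP//B3LYP-D3(BJ)/def2-SVP in the gas phase. Going from B3LYP-D3(BJ)/def2-SVP to B3LYP-D3(BJ)/def2-TZVP//B3LYP-D3(BJ)/def2-SVP, in electronic energy in the gas phase, raises the barrier, counted from the separated molecules, by 1.8 kcal/mol.

The third level changes both the functional and the basis set. Here the calculation returns an 11.9 kcal/mol barrier in electronic energy above the separated molecules at M06-2X/6-31G(d)//B3LYP-D3(BJ)/def2-SVP in the gas phase. For the overall change, it has a -87.8 kcal/mol reaction energy in electronic energy between the separate, relaxed molecules of the two sides at M06-2X/6-31G(d)//B3LYP-D3(BJ)/def2-SVP in the gas phase. Going from B3LYP-D3(BJ)/def2-SVP to M06-2X/6-31G(d)//B3LYP-D3(BJ)/def2-SVP, in electronic energy in the gas phase, raises the barrier, counted from the separated molecules, by 4.1 kcal/mol.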